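In `CC(=O)[N-:3][N+:1](C)=[CH2:2]` an acetyl group sits on N3, which carries the formal negative charge, and a methyl group sits on N1, which carries the formal positive charge and is double-bonded to the methylene carbon C2. In `C1CC1[C:5]#[CH:7]` a cyclopropyl group sits on the alkyne carbon C5, and the other alkyne carbon, C7, bears a hydrogen. The product is `CC(=O)[N:3]1[N:1](C)[CH2:2][CH:7]=[C:5]1C1CC1`. The step drawn here, read from left to right, is a 1,3-dipolar cycloaddition of an azomethine imine to an alkyne. Two bonds form: C2-C7 joins the methylene end of the azomethine imine to the hydrogen-bearing alkyne carbon, and N3-C5 joins the acetylated nitrogen to the cyclopropyl-bearing alkyne carbon. C2-N1 drops to a single bond, and C7-C5, triple in the alkyne, is a double bond in the product. N1 and N3 carry no formal charge in the product. Its five-membered ring consists of N3, N1, C2, C7 and C5, with the cyclopropyl group on C5, next to N3, and a hydrogen on C7. No structure was relaxed in a solvent model: each such model acts on the gas-phase geometries as they are; every barrier is taken from the separated molecules; barriers are told in electronic energy, at B3LYP-D3(BJ)/def2-SVP. This step's barrier is 5.8 kcal/mol in the gas phase and 8.1 kcal/mol in a conductor-like polarizable continuum model of acetonitrile, a shift of +2.3 kcal/mol with the change of medium. Across the 187 steps counted in this class, eight of ten shifts lie from +1.7 kcal/mol to +5.7 kcal/mol, around a median of +3.1 kcal/mol; this step belongs to those counted and lies within that span. When a further step of the class is taken up, the estimate of the barrier in the conductor-like model of acetonitrile is the value in the gas phase plus 3.1 kcal/mol; the margin on that is 2.6 kcal/mol, the farthest that the span runs from its median; what the margin covers is the shift's spread among the counted steps, not a model's error; the margin of this class is larger than half of its median shift (2.6 kcal/mol against 3.1 kcal/mol): in eight of ten counted steps the barrier shifts the same way, by +1.7 kcal/mol at one end and +5.7 kcal/mol at the other. Taking this step as the case, 5.8 kcal/mol plus 3.1 kcal/mol is 8.9 kcal/mol, beside 8.1 kcal/mol computed in the conductor-like model of acetonitrile, and that leaves 0.8 kcal/mol, inside the margin; without the 3.1 kcal/mol of the rule the gap is 2.3 kcal/mol.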